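Read the groups off the drawing with me: `C[CH2:7][OH:5].COC[N:2]=[C:1](C)C>>C[CH:7]=[O:5].COC[NH:2][CH:1](C)C`. As drawn, from left to right, this step is an uncatalysed transfer of two hydrogens from an alcohol to an imine. What sits on the reacting carbon of the alcohol? C7 carries a methyl group and two hydrogens, one of them the named H7, and its oxygen O5 carries H5. You are looking at ethanol. What sits on the imine? C1 carries two methyl groups and is joined by a double bond to N2, and N2 carries a methoxymethyl group. Which hydrogens move, and where to? H7 passes from C7 to C1, and H5 passes from O5 to N2. You can read the bond changes straight off the two sides: H7-C7 and O5-H5 break, while H7-C1 and H5-N2 form. What happens between the heavy atoms? C7-O5 rises to a double bond, and C1-N2 drops to a single bond. What do you have on the right? Acetaldehyde, and an amine whose N2 bears the former H5, an isopropyl group and the methoxymethyl group. Barriers are told in electronic energy, at B3LYP-D3(BJ)/def2-SVP; a barrier is counted from the separated molecules; every structure stays as optimised in the gas phase; a solvent model changes the energy alone. This step has a barrier of 14.9 kcal/mol in the gas phase and one of 17.7 kcal/mol in a conductor-like polarizable continuum model of acetonitrile, a shift of +2.8 kcal/mol with the change of medium. In the class as counted, 167 steps, the same change of medium shifts the barrier by +1.3 kcal/mol in the median, and by +0.6 kcal/mol to +1.9 kcal/mol in eight of ten; this step, itself counted, lies above that span. Turning to a further step of this class, the class's rule gives that step's barrier in the conductor-like model of acetonitrile as the one in the gas phase plus 1.3 kcal/mol, in most cases within 0.7 kcal/mol, the farthest that the span runs from its median; the margin is on the shift alone, not on how true the continuum model is; with 0.7 kcal/mol of margin on 1.3 kcal/mol, eight cases of ten share the sign of the shift, while its size runs from +0.6 kcal/mol to +1.9 kcal/mol. Taking this step as the case, 14.9 kcal/mol plus 1.3 kcal/mol is 16.2 kcal/mol, while the conductor-like model of acetonitrile gives 17.7 kcal/mol; the two lie 1.5 kcal/mol apart, outside the margin; had nothing been added, 2.8 kcal/mol would lie between the two.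

How often such an estimate holds was counted on some computed cases of the class; for further cases it may hold less often.

B3LYP-D3(BJ)/def2-SVP puts this step's gas-phase barrier too low: on the same geometries ωB97M-V/def2-TZVP gives 27.0 kcal/mol.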